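`Clc1cccc([C:9](=[CH2:2])[N-:7][N+:3]#[C:4]c2ccccc2)c1>>Clc1cccc([C:9]2=[N:7][N:3]=[C:4](c3ccccc3)[CH2:2]2)c1`

`FC(F)[C:9](=[CH2:2])[N-:7][N+:3]#[C:4]c1ccccc1>>FC(F)[C:9]1=[N:7][N:3]=[C:4](c2ccccc2)[CH2:2]1`

Read from left to right, both reactions drawn here are of one class: each is a 1,5-electrocyclisation of an N-vinyl nitrile imine.

The two structures differ at one position, the group on C9: the 3-chlorophenyl member carries there a 3-chlorophenyl ring, with its chlorine meta to C9, and the difluoromethyl member a difluoromethyl group, whose carbon bears two fluorine atoms and one hydrogen. The rest of the two reactants is drawn alike. Each holds an open chain of five atoms: C2, C9, N7, N3 and C4. C2 is a terminal methylene carbon, double-bonded to C9; C9 is bonded to N7, which bears the formal negative charge; N7 is bonded to N3, which bears the formal positive charge; and N3 is triple-bonded to C4, which carries an unsubstituted phenyl ring. In both reactions the one new bond is C4-C2, which closes the chain into a ring, and no bond breaks as drawn. In the same step C9-C2 drops to a single bond, N7-C9 rises to a double bond and C4-N3 drops to a double bond. The changed group sits on C9, which takes on no new neighbour and is directly bonded to C2, one end of the new bond. Each product is a five-membered ring of C2, C9, N7, N3 and C4 with no formal charges, its two nitrogens adjacent, C2 a methylene carbon between C9 and C4, the phenyl ring on C4 and the varied group on C9.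

The level B3LYP-D3(BJ)/def2-SVP and the gas phase hold for every barrier here; at 1.0 kcal/mol or less a gap counts as too close to call; both kinds of energy rest on the geometries computed at B3LYP-D3(BJ)/def2-SVP, and the harmonic frequencies are computed there too; for either member a barrier is the height above the reactant at its lowest located minimum; to get the zero-point-corrected energy, the harmonic vibrations' zero-point energy is added to the electronic energy.

In electronic energy the barrier is 16.2 kcal/mol for the 3-chlorophenyl member and 18.2 kcal/mol for the difluoromethyl member; the 3-chlorophenyl member's is the lower by 2.0 kcal/mol.

The barriers in the zero-point-corrected energy are 15.6 kcal/mol for the 3-chlorophenyl member and 17.6 kcal/mol for the difluoromethyl member; the gap is 2.0 kcal/mol, and the lower barrier is the 3-chlorophenyl member's.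

The change from electronic energy to the zero-point-corrected energy moves the 3-chlorophenyl member's barrier by -0.6 kcal/mol and the difluoromethyl member's by -0.6 kcal/mol; the gap, the difluoromethyl member's barrier less the 3-chlorophenyl member's, stays at +2.0 kcal/mol: no move, to the tenth.

Over 86 counted pairs, made of 59 reactions of this class, a single barrier moves by a median of 0.6 kcal/mol, the gap of a pair by a median of 0.1 kcal/mol, signs left aside; eight of ten gaps keep within 0.1 kcal/mol; among the 41 pairs with a called gap in electronic energy the order is the same in the zero-point-corrected energy for 36, the other way round for none and too close to call for 5; the count holds this pair too.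

Turning to a further pair of the class, what the gap is in electronic energy serves as the estimate in the zero-point-corrected energy, and 0.1 kcal/mol is what eight of ten keep within; against a gap's 0.1 kcal/mol, a barrier's own median move is 0.6 kcal/mol: twice as much or more; none of these numbers says how accurate the harmonic treatment is.

Here the gap moves by 0.0 kcal/mol and so lies within the 0.1 kcal/mol that eight of ten keep; and the order stands: the lower barrier is the 3-chlorophenyl member's in electronic energy and in the zero-point-corrected energy.

How often such an estimate holds was counted on some computed cases of the class; for further cases it may hold less often.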